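`c1ccc(C[C:2]2=[CH:8][CH:3]=[CH:1][C@@H:6]2[SiH3:9])cc1`

In the reactant the silyl group sits on C6, a ring carbon that also bears one hydrogen, and the benzyl group sits on the neighbouring ring carbon C2, which bears no hydrogen. The ring has five members, all of them carbon; C6 is its one saturated atom, and C2-C8 and C3-C1 are its two double bonds. The remaining ring atoms, C8, C3 and C1, each bear one hydrogen. The reaction as drawn is `c1ccc(C[C:2]2=[CH:8][CH:3]=[CH:1][C@@H:6]2[SiH3:9])cc1>>c1ccc(C[C@:2]2([SiH3:9])[CH:6]=[CH:1][CH:3]=[CH:8]2)cc1`. On the right of the arrow the silyl group and the benzyl group both sit on C2, and C6 has kept its hydrogen. C2 has become the saturated atom of the ring. The silyl group has therefore moved to the adjacent carbon, across a ring bond that is single on both sides of the arrow. At silicon, Si9-C2 forms and Si9-C6 breaks. The double bonds of the ring change places as well: C6-C1 rises to a double bond and C2-C8 drops to a single bond; C8-C3 rises to a double bond and C3-C1 drops to a single bond. The product again has a five-membered carbon ring, two double bonds and one saturated ring carbon, so reactant and product are isomers. Neither structure carries a formal charge. The benzyl group stays attached to C2 through its methylene carbon on both sides, and its phenyl ring is drawn unchanged. All the bond changes thus lie on silicon and the five ring carbons. How high is the barrier to this shift of silicon between neighbouring carbons?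

Energies are electronic, at B3LYP-D3(BJ)/def2-SVP; the barrier is counted from the minimum at the reactant end of the path; each number in a solvent rests on single points at the gas-phase geometries and is set against the gas phase; 0.5 kcal/mol or less counts as about the same. For the passage of silicon from C6 to C2 the calculation finds a barrier of 15.7 kcal/mol in the gas phase. The two ends of this path are the drawn structures, with silicon on C6 at one end and on C2 at the other. With the conductor-like model, acetonitrile lowers the barrier by 0.1 kcal/mol; toluene lowers it by 0.1 kcal/mol: both count as about the same as in the gas phase. With SMD, acetonitrile lowers the barrier by 0.1 kcal/mol; toluene leaves it unchanged to the tenth of a kcal/mol: both count as about the same as in the gas phase. For each solvent the two continuum models, the conductor-like one and SMD, give barriers within 0.5 kcal/mol of each other. By charge is meant the IAO charge. The labelled atoms are silicon Si9 and the five ring carbons C1, C2, C3, C6 and C8; at them Si9-C2 forms, Si9-C6 breaks, C6-C1 and C8-C3 rise to double bonds, and C2-C8 and C3-C1 drop to single bonds. Signs aside, the labelled atoms bear about as much charge at the transition state as at the reactant end of the path. Take 100 steps computed alike whose labelled atoms bear about as much charge, signs aside, at the transition state: acetonitrile in the conductor-like model lowers the barrier in 48 of them, leaves it about the same in 35 and raises it in 17; this step is among the 35 with about the same barrier; in SMD acetonitrile leaves this step's barrier about the same.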